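You asked what barrier this step has to cross, and the answer starts at the drawing: `c1cc([C:5](C2CC2)=[O:2])ccc1OCC1CCCC1.[FeH2:9]<-1<-2(<-[NH:3](CC[P:8]2(C(C)C)C(C)C)CC[P:1]1(C(C)C)C(C)C)<-[C-]#[O+]>>[FeH+:9]<-1<-2(<-[NH:3](CC[P:1]2(C(C)C)C(C)C)CC[P:8]1(C(C)C)C(C)C)<-[C-]#[O+].c1cc([C@H:5](C2CC2)[O-:2])ccc1OCC1CCCC1`. Walk along the ketone from its far end: a cyclopentane ring, a methylene, an ether oxygen, and then a benzene ring, whose opposite carbon bears C5. That carbon carries O2 and a cyclopropane ring. Cross to the other partner, where N3 bears H3 and ethylene chains run from it to P1 and P8. N3, P1 and P8 all lend electrons to Fe9, and the metal also carries the hydrogens H9a and H9b. In the starting complex Fe9 bears carbon monoxide and an amine pincer with two diisopropylphosphino arms. The two drawn molecules make up one complex at the start. The step is the shift of a hydride from a pincer complex of iron to a carbonyl group, as far as the ion pair. As drawn, C5-H9a forms, and Fe9-H9a breaks. The origin of the geometries and energies is OrbMol v2 (a neural network potential). All three points were computed with paired spins, as a singlet.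

The forecaster was given the structures, the type of step, the method and a remark on the start, and no number. The forecaster reasoned that H9a and H9b, sitting opposite each other on the iron, pushed strongly against each other, and that the phosphino arms and the amine fed in further density while the lone carbon monoxide alone drew it off, which left H9a unusually hydridic. It noted H3 beside the departing hydride, able to hydrogen-bond to O2, holding and activating the ketone at once, and it took this as a reason for a modest barrier. Against that it weighed a poor electrophile: the para ether pushed density through the ring into the carbonyl, the cyclopropyl group donated as well, and hydride addition gave up that conjugation. It judged that in the gas phase nothing around the partners paid for split charge, yet the alkoxide stayed tied to H3 and lay near the cationic iron, whose open site H9b and the pincer supported, which made the step mildly uphill rather than severely. It reasoned that an uphill step pointed to a somewhat late saddle point, with most of the charge already moved. From all this it settled on a barrier counted from the hydrogen-bonded start, with Fe9-H9a well stretched and C5-H9a still clearly longer than a finished bond.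

What came out of the calculation? OrbMol v2 imitates ωB97M-V/def2-TZVPD; a small network taught at this level on similar steps corrected its electronic energies. Now to your question. Barriers count from the starting minimum, in gas-phase electronic energy. The hydride has to cross a 10.5 kcal/mol barrier. Only one starting conformer and arrangement of the partners was followed. On the barrier the forecaster gave 14.0 kcal/mol, which is 3.5 kcal/mol too high. Past the top, the end lies 5.4 kcal/mol above the start, which leaves the ion pair facing a return barrier of 5.1 kcal/mol. For end minus start the forecast stood at 6.0 kcal/mol, 0.6 kcal/mol too high. Electronic energies contain no zero-point energy, and a hydrogen moves in this step.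

Take the moving hydrogen first, then O2 and H3, then the atoms left on the metal. C5-H9a is 1.64 Å at the top, and the guess for C5-H9a in the transition structure, 1.55 Å, proved 0.09 Å too short. Fe9-H9a is 1.69 Å at the top, and for Fe9-H9a at the saddle the forecast stood at 1.72 Å, 0.03 Å too long. O2···H3 is 1.74 Å at the top, and N3-H3 reads 1.03 Å at the top. At the top O2-C5 reads 1.26 Å. Fe9-P1 is 2.23 Å at the top, and at the top Fe9-P8 comes to 2.20 Å. At the top Fe9-H9b comes to 1.52 Å. No bond lengths are given for the start and the end, as too few were checked. It is not drawn, but at the end H9a is still held by Fe9 as well. H3 stays on N3, and at the end it holds O2 in an ion pair, and its own move was not followed.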